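`COc1cccc(-[n:8]2[n:1][c:3](C)[o:4][c:9]2=O)c1`

Which bonds have to be made and broken? Read C3-O4 and N8-C9 off the labelled reaction: `COc1cccc(-[n:8]2[n:1][c:3](C)[o:4][c:9]2=O)c1>>COc1cccc([N-:8][N+:1]#[C:3]C)c1.O=[C:9]=[O:4]`. As drawn, from left to right, this step is a loss of carbon dioxide from a 1,3,4-oxadiazol-2(3H)-one to a nitrile imine.

What does the reactant look like? You have a ring of five atoms, running N8, N1, C3, O4, C9 and back to N8. In the drawing, N1 and C3 share a double bond, and O4 stands between C3 and C9. C9 also carries an oxygen outside the ring as a carbonyl group, which gives C9 three neighbours: N8, O4 and that oxygen. The reactant has no formal charges as drawn.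

What sits on the ring beyond those atoms? C3 bears a methyl group. N8 bears a benzene ring, and that benzene ring has a methoxy group meta to N8. The methyl group stays on C3 throughout, and the benzene ring stays on N8.

Now look at the changes. Two bonds break, C3-O4 and N8-C9, and the ring opens at those two places. Every pair of atoms with a change in its bond is already bonded in the reactant, and no bond forms between atoms that start apart. C3-N1 rises to a triple bond, and C9-O4 rises to a double bond.

What comes out? You get two molecules, `C[C:3]#[N+:1][N-:8]c1cccc(OC)c1` and `O=[C:9]=[O:4]`. In the nitrile imine, N8 now bears a formal negative charge and N1 a formal positive charge, and N1 stays bonded to N8. In carbon dioxide, C9 has a double bond to each of its two oxygens, O4 and the carbonyl oxygen.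

The geometries come from B3LYP-D3(BJ)/def2-SVP; the barriers, electronic energies in the gas phase, count from the reactant at its lowest located minimum. This step's barrier reads 53.8 kcal/mol at B3LYP/def2-SVP and 53.9 kcal/mol at B3LYP-D3(BJ)/def2-SVP, a move by +0.1 kcal/mol. Its class, 54 steps computed alike, has a median of +0.1 kcal/mol for that change, with eight of ten from -0.1 kcal/mol to +0.2 kcal/mol: this step lies inside that span. A small median move, +0.1 kcal/mol: what counts on a next step of this class computed alike is the allowance, 0.2 kcal/mol around the barrier at B3LYP/def2-SVP with the median added: it held in eight of ten or more of these steps. On this step itself 53.8 kcal/mol with the median added gives 53.9 kcal/mol, 0.0 kcal/mol from the 53.9 kcal/mol at B3LYP-D3(BJ)/def2-SVP: within that allowance; with nothing added the two barriers lie 0.1 kcal/mol apart; this step is itself among the 54 steps counted.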